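What does it cost to join two carbons in the step in front of you? Here is the reaction as drawn: `C1(c2c(n(CC(=O)N(C)C)c3c2ccc(c3)C(=O)NS(=O)(=O)[CH2:9])-c2ccccc2)CCCCC1.COC([CH:2]=[CH2:7])=O>>C1CCC(c2c(n(CC(=O)N(C)C)c3c2ccc(c3)C(=O)NS(=O)(=O)[CH2:9][CH2:7][CH:2]C(OC)=O)-c2ccccc2)CC1`. Read the left side with me. C9 is the methylene carbon of the substrate, bonded to a sulfur that carries two oxygens and a nitrogen; that nitrogen holds a carbonyl group on the fused ring system. In the methyl acrylate, C7 is the bare methylene end of the alkene, and C2 is its neighbour, which bears the ester group. The drawing shows an attack of a carbon radical on an alkene with an acceptor group.

What has to change? On the right, C9 and C7 are bonded: the new bond C9-C7 forms. C7-C2 becomes a single bond, and C2 keeps the ester group. Does anything break? No bond breaks as drawn.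

You now have two questions for the transition state. How far apart are C9 and C7 there? And how far has C7-C2 stretched? The calculation shows C9-C7 measuring 2.32 Å at the saddle, with a C7-C2 length of 1.35 Å at the saddle point. Now put that beside the two sides of the step. The alkene bond shows a C7-C2 distance of 1.32 Å at the start of the path and a C7-C2 distance of 1.48 Å at the product end. For the two joining carbons, the optimised structure shows C9-C7 of length 1.53 Å at the product end.

Now to the cost. For the energies, numbers mean gas-phase electronic energy, counted from the two partners' complex. The source of both geometries and energies is OrbMol v2, a neural network potential. How high is the climb? The calculation finds a barrier of 5.2 kcal/mol. And the step as a whole? It comes with a reaction energy of -29.9 kcal/mol between the minima at either end. One arrangement and conformer of the partners was followed, and a lower one may exist. The potential stands in for ωB97M-V in def2-TZVPD.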